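`COC(OC)[CH2:4][C:1](C)(C)[N+:6](=[O:5])[O-:7]`

Look at the left-hand molecule with me. C1 carries two methyl groups and the nitro group, attached through N6. Its neighbour C4 is a methylene carbon, one of whose hydrogens is H4, and the carbon beyond C4 bears two methoxy groups. And the nitro group? O5 and O7 are both bonded to N6, with the formal positive charge on N6 and the formal negative charge on O7. Here is the step as drawn: `COC(OC)[CH2:4][C:1](C)(C)[N+:6](=[O:5])[O-:7]>>COC(OC)[CH:4]=[C:1](C)C.[N:6](=[O:5])[OH:7]`

The step drawn here, read from left to right, is a five-centre loss of nitrous acid from a nitroalkane.

What has to change? Count with me: one bond forms and two break. H4-O7 forms. H4-C4 breaks, and C1-N6 breaks. C4-C1 rises to a double bond.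

Now for the open questions. How high is the saddle point between these structures? When somebody quotes "the barrier", which kind of energy do they mean? And from which point do they count? You need a convention before any number can answer. The setting, unless another is named: electronic energy, ωB97M-V/def2-TZVP//B3LYP-D3(BJ)/def2-SVP, the gas phase, with a barrier measured from the reactant at its lowest located minimum.

How high, then? The calculation gives a 47.0 kcal/mol barrier above the reactant at its lowest located minimum, in electronic energy at ωB97M-V/def2-TZVP//B3LYP-D3(BJ)/def2-SVP in the gas phase.

Now move along the kinds of energy, one at a time. With the zero-point term, you arrive at a 41.6 kcal/mol barrier above the reactant at its lowest located minimum, in electronic energy with zero-point energy at ωB97M-V/def2-TZVP//B3LYP-D3(BJ)/def2-SVP in the gas phase.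

What about enthalpy? The enthalpy of activation is the difference in enthalpy between the transition state and the reactant, the heat that a mole of molecules must take up to reach the saddle point. For this step you get a 42.1 kcal/mol barrier above the reactant at its lowest located minimum, in enthalpy at ωB97M-V/def2-TZVP//B3LYP-D3(BJ)/def2-SVP in the gas phase.

Free energy comes next, with every mode treated as harmonic. Here you find a 40.0 kcal/mol barrier above the reactant at its lowest located minimum, in free energy (harmonic, 1 atm) at ωB97M-V/def2-TZVP//B3LYP-D3(BJ)/def2-SVP in the gas phase. Treat the low modes after Grimme and you have a 40.5 kcal/mol barrier above the reactant at its lowest located minimum, in free energy (low modes after Grimme, 1 atm) at ωB97M-V/def2-TZVP//B3LYP-D3(BJ)/def2-SVP in the gas phase.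

What remains? The standard state. Take the harmonic treatment again, and the other standard state gives a 40.0 kcal/mol barrier above the reactant at its lowest located minimum, in free energy (harmonic, 1 M) at ωB97M-V/def2-TZVP//B3LYP-D3(BJ)/def2-SVP in the gas phase. With the low modes after Grimme, the same standard state gives a 40.5 kcal/mol barrier above the reactant at its lowest located minimum, in free energy (low modes after Grimme, 1 M) at ωB97M-V/def2-TZVP//B3LYP-D3(BJ)/def2-SVP in the gas phase.

Now the starting point of the count. Up to here it has been one place, named in each figure. The minimum at the reactant end of the path is a starting point of its own, and counting from it you have a 47.0 kcal/mol barrier above the minimum at the reactant end of the path, in electronic energy at ωB97M-V/def2-TZVP//B3LYP-D3(BJ)/def2-SVP in the gas phase.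

Where does the step lead? The path ends at `COC(C=C(C)C)OC` and `O=NO`.

The calculation finds a 16.8 kcal/mol reaction energy between the minima at the two ends of the path, in electronic energy at ωB97M-V/def2-TZVP//B3LYP-D3(BJ)/def2-SVP in the gas phase.

The same step shows a 19.3 kcal/mol reaction energy between the minima at the two ends of the path, in electronic energy at B3LYP-D3(BJ)/def2-SVP in the gas phase.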